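Question: for the cycloaddition `CO[c:8]1o[cH:6][cH:2][cH:9]1.N#C/[CH:3]=[CH:7]\C#N>>CO[C@:8]12O[C@H:6]([CH:2]=[CH:9]1)[C@H:7](C#N)[C@@H:3]2C#N`, how high is the barrier at each of the levels applied to it, and how does each of those levels stand against the level of the geometry?

Start with what the drawn structures show. In `CO[c:8]1o[cH:6][cH:2][cH:9]1` the carbons C8, C9, C2 and C6 take part in the change. Together with one oxygen atom they make up the ring of this molecule. C8 bears a methoxy group and is bonded to the ring oxygen; C6 is bonded to the same oxygen and carries a hydrogen. C9 and C2 each carry a hydrogen and lie between them. In `N#C/[CH:3]=[CH:7]\C#N` the carbons that take part are C3 and C7, joined by a double bond, and each bears one cyano group and one hydrogen.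

The product `CO[C@:8]12O[C@H:6]([CH:2]=[CH:9]1)[C@H:7](C#N)[C@@H:3]2C#N` tells which bonds must change. C8-C3 forms and C6-C7 forms. C8-C9 drops to a single bond, C2-C6 drops to a single bond, and C3-C7 drops to a single bond. C9-C2 rises to a double bond. At the saddle point the reacting atoms form a ring of six atoms, and its shape is endo.

The saddle point and the minima on both sides were optimised at B3LYP-D3(BJ)/def2-SVP; every other level is a single point on those geometries. What remains open is this: how high is the barrier at the geometry's own level, what does each other level give, and which way does each shift go?

The convention comes before any energy: the level is B3LYP-D3(BJ)/def2-SVP in the gas phase and the energies are given in electronic energy, unless something else is named; a barrier is counted from the separated molecules.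

For the barriers themselves, on the geometries optimised at B3LYP-D3(BJ)/def2-SVP, the saddle point's and those of the minima on both sides, the barrier in electronic energy above the separated molecules in the gas phase comes to 9.0 kcal/mol at B3LYP-D3(BJ)/def2-SVP, 7.7 kcal/mol at B3LYP-D3(BJ)/6-31G(d), 9.4 kcal/mol at M06-2X/6-311+G(d,p), 8.3 kcal/mol at M06-2X/6-31G(d) and 4.7 kcal/mol at PBE0-D3(BJ)/def2-SVP.

The energy of the whole step is the next matter. At the geometry's own level the step has a reaction energy in electronic energy between the separate, relaxed molecules of the two sides at B3LYP-D3(BJ)/def2-SVP in the gas phase that comes to -12.2 kcal/mol. With the other basis set the calculation finds a reaction energy in electronic energy between the separate, relaxed molecules of the two sides at B3LYP-D3(BJ)/6-31G(d)//B3LYP-D3(BJ)/def2-SVP in the gas phase that comes to -14.5 kcal/mol. Next comes a reaction energy in electronic energy between the separate, relaxed molecules of the two sides at M06-2X/6-311+G(d,p)//B3LYP-D3(BJ)/def2-SVP in the gas phase that comes to -17.9 kcal/mol. Then there is a reaction energy in electronic energy between the separate, relaxed molecules of the two sides at M06-2X/6-31G(d)//B3LYP-D3(BJ)/def2-SVP in the gas phase that comes to -19.6 kcal/mol. The remaining single points yield a reaction energy in electronic energy between the separate, relaxed molecules of the two sides at PBE0-D3(BJ)/def2-SVP//B3LYP-D3(BJ)/def2-SVP in the gas phase that comes to -21.0 kcal/mol.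

Now the shifts of the barrier, in the same order of levels. Set against B3LYP-D3(BJ)/def2-SVP, B3LYP-D3(BJ)/6-31G(d)//B3LYP-D3(BJ)/def2-SVP lowers the barrier, counted from the separated molecules, by 1.3 kcal/mol, both in electronic energy in the gas phase. Set against B3LYP-D3(BJ)/def2-SVP, M06-2X/6-311+G(d,p)//B3LYP-D3(BJ)/def2-SVP moves the barrier, counted from the separated molecules, by 0.4 kcal/mol, which counts as about the same, both in electronic energy in the gas phase. Set against B3LYP-D3(BJ)/def2-SVP, M06-2X/6-31G(d)//B3LYP-D3(BJ)/def2-SVP moves the barrier, counted from the separated molecules, by 0.7 kcal/mol, which counts as about the same, both in electronic energy in the gas phase. Set against B3LYP-D3(BJ)/def2-SVP, PBE0-D3(BJ)/def2-SVP//B3LYP-D3(BJ)/def2-SVP lowers the barrier, counted from the separated molecules, by 4.3 kcal/mol, both in electronic energy in the gas phase.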